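`FC(F)(F)[C:8]#[N+:9][S-:6].CC(C)N(C)[C:3]#[N:7]>>CC(C)N(C)[c:3]1[s:6][n:9][c:8](C(F)(F)F)[n:7]1`

`[CH:8]#[N+:9][S-:6].CC(C)N(C)[C:3]#[N:7]>>CC(C)N(C)[c:3]1[s:6][n:9][cH:8][n:7]1`

One class holds both reactions shown: taken from left to right as drawn, either one is a 1,3-dipolar cycloaddition of a nitrile sulfide to a cyano group.

Both reactions use the same cyano compound: an amine nitrogen carrying an isopropyl group, a methyl group and the cyano group N7-C3. On the left-hand side of the trifluoromethyl member and of the hydrogen member, this compound stands beside a nitrile sulfide, a chain of the three atoms C8, N9 and S6 with a triple bond C8-N9, a positive charge on N9 and a negative charge on S6. On the right-hand side of each stands one neutral molecule with a five-membered ring made of C3, S6, N9, C8 and N7. Two bonds form, C8-N7 and S6-C3, and neither exists on the left-hand side. None of the left-hand links is gone: C8-N9 and N7-C3 are triple bonds on the left-hand side and ring bonds on the right-hand side. The one change between the members is the group on C8: a trifluoromethyl group in the trifluoromethyl member, a hydrogen atom in the hydrogen member. That group sits directly on an atom whose bonds change. On the left-hand side C8 is the end carbon of the nitrile sulfide, and on the right-hand side it is the ring carbon between N7 and N9.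

Which member has the lower, that is the more negative, reaction energy is said only for differences above 1.0 kcal/mol; gas phase and electronic energy are common to the four reaction energies; the structures of reactants and products were optimised once, at B3LYP-D3(BJ)/def2-SVP, and both levels use them; both reaction energies are defined alike: the difference between the separate, relaxed molecules of the two sides, with the left-hand side subtracted.

The trifluoromethyl member has a reaction energy of -69.1 kcal/mol at B3LYP-D3(BJ)/def2-SVP, the hydrogen member one of -63.0 kcal/mol: the trifluoromethyl member is lower in reaction energy by 6.1 kcal/mol.

At ωB97M-V/def2-TZVP, -75.4 kcal/mol is computed as the reaction energy of the trifluoromethyl member, -66.7 kcal/mol as that of the hydrogen member, so that the trifluoromethyl member lies 8.7 kcal/mol lower.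

The hydrogen member's reaction energy less the trifluoromethyl member's equals the energy of an exchange on paper, in which the hydrogen member's reaction runs forwards and the trifluoromethyl member's backwards.

On going from B3LYP-D3(BJ)/def2-SVP to ωB97M-V/def2-TZVP the reaction energy of the trifluoromethyl member shifts by -6.3 kcal/mol, the one of the hydrogen member by -3.7 kcal/mol; the difference was +6.1 kcal/mol and becomes +8.7 kcal/mol: a change of 2.6 kcal/mol.

From 30 reactions of this class 40 pairs were formed and counted: signs aside, the median is 4.3 kcal/mol for a reaction energy's shift and 0.4 kcal/mol for a difference's change, and 2.1 kcal/mol bounds the change in eight pairs out of ten; for the 32 pairs that can be ranked at B3LYP-D3(BJ)/def2-SVP, the ranking at ωB97M-V/def2-TZVP is the same in 31, reversed in none and too close to call in 1; this pair was itself counted.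

For one more pair from the class, estimate the difference at ωB97M-V/def2-TZVP by the one at B3LYP-D3(BJ)/def2-SVP; eight times out of ten the two lie within 2.1 kcal/mol; of the 32 ranked pairs the ranking survives in 31; single reaction energies are shifted at least twice as much, 4.3 kcal/mol against 0.4 kcal/mol in the median; whether either level is right in itself, these counts do not say.

This pair's own difference changes by 2.6 kcal/mol between the two settings, outside the rule's 2.1 kcal/mol; the ranking is the same both times: the trifluoromethyl member lies lower at B3LYP-D3(BJ)/def2-SVP and at ωB97M-V/def2-TZVP.

How often such an estimate holds was counted on some computed cases of the class; for further cases it may hold less often.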